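`CC(=O)Oc1cccc(-[n:5]2[n:7][c:3](C)[o:9][c:8]2=O)c1`

Bonds to make and break: nothing new to make, two to break, C3-O9 and N5-C8. In the same step C3-N7 rises to a triple bond and C8-O9 rises to a double bond. One molecule goes in, two come out. Whole thing with labels, for my own reference: `CC(=O)Oc1cccc(-[n:5]2[n:7][c:3](C)[o:9][c:8]2=O)c1>>CC(=O)Oc1cccc([N-:5][N+:7]#[C:3]C)c1.O=[C:8]=[O:9]`.

Now the reactant, `CC(=O)Oc1cccc(-[n:5]2[n:7][c:3](C)[o:9][c:8]2=O)c1`. The heart of it is a five-membered ring. Walking round it once, to keep the labels straight: N5, N7, C3, O9, C8, and back to N5. N5 and N7 are the two adjacent ring nitrogens. C3 sits between N7 and the ring oxygen O9, and it carries a methyl group. C8 sits between O9 and N5, and it is a carbonyl carbon with its own oxygen outside the ring. That outside oxygen has no label, so keep it apart from O9 in my notes.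

N5 is the substituted nitrogen: its group outside the ring is a benzene ring. That benzene ring has a second substituent, an acetoxy group, bound through its oxygen and meta to N5, with one ring carbon between the two substituted carbons.

Where everything ends up. C8 leaves with O9 and the unlabelled carbonyl oxygen as `O=C=O`, plain carbon dioxide. What remains is the open chain `CC#[N+][N-]c1cccc(OC(C)=O)c1`, labelled `CC(=O)Oc1cccc([N-:5][N+:7]#[C:3]C)c1`. Its backbone runs from C3 through N7 to N5. The methyl group stays on C3, N7 carries the formal positive charge, and N5 carries the formal negative charge. The benzene ring stays on N5, and the acetoxy group stays meta on that ring.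

As drawn, this reaction is a loss of carbon dioxide from a 1,3,4-oxadiazol-2(3H)-one to a nitrile imine; a card of that class is counted over 33 such reactions that we have computed ourselves, each with a path that joins its two ends; all of them start from a 1,3,4-oxadiazol-2(3H)-one with a methyl, phenyl or pentafluorophenyl group at position 5 and a carbon-bound group on the nitrogen at position 3; the card was counted without this reaction, of which the same holds. At ωB97M-V/def2-TZVP//B3LYP-D3(BJ)/def2-SVP in the gas phase, all energies are electronic; a barrier counts from the minimum at the reactant end of the path. The card's median barrier, 59.2 kcal/mol, serves as the estimate for this reaction; eight of ten of the card's barriers lie between 57.3 kcal/mol and 60.1 kcal/mol. With each member left out in turn, the median of the others misses its barrier by 0.9 kcal/mol on the mean and comes within two kcal/mol for 88% of them. This reaction's barrier from the calculation itself is 58.8 kcal/mol. This barrier lies inside the span in which eight of ten of the card's barriers lie. The estimate is 0.4 kcal/mol too high; this miss is smaller than the card's mean error, 0.9 kcal/mol. At the saddle point, for C3-O9 the card's middle eight tenths run from 2.27 Å to 2.46 Å; the median of all, 2.30 Å, is the estimate; the calculated length, 2.30 Å, lies 0.00 Å from it; for N5-C8 the card's middle eight tenths run from 1.66 Å to 1.78 Å; the median of all, 1.76 Å, is the estimate; the calculated length, 1.75 Å, lies 0.01 Å from it. The saddle point is late, judged by how far the bond changes have come.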